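I start with what the forecaster had in front of it. It saw the structures, the bonds that change, the level, the medium and the question. It saw no number of the calculation. So I start there too, with the step as drawn: `C[CH:1]=[N+:7]=[N-:2].CC(C)(C)OC[C:5]#[CH:6]>>CC(C)(C)OC[C:5]1=[CH:6][C@H:1](C)[N:7]=[N:2]1`.

As drawn, from left to right, this step is a 1,3-dipolar cycloaddition of a diazo compound to an alkyne.

Partner A is `C[CH:1]=[N+:7]=[N-:2]`, which bears C1, N2 and N7, and partner B is `[CH:6]#[C:5]COC(C)(C)C`, which bears C5 and C6.

Now I read the drawing. C1 keeps its methyl group and becomes a ring atom. C5 carries the ether side chain, and C6 carries a hydrogen. Two bonds form, C1-C6 and N2-C5. The product ring holds five atoms: C1, C6, C5, N2 and N7. C1-N7 drops to a single bond, and C5-C6 drops from a triple to a double bond. That settles the connectivity, and I move on.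

Next, the forecast. The forecaster judged the alkyne in partner B to be mediocre at this kind of addition. It reasoned that the ether oxygen would polarise the triple bond only weakly. The forecaster expected the loss of translational and rotational entropy on association to add a large penalty in free energy. The forecaster concluded that these two costs would fix the height of the barrier.

The lengths came next for the forecaster. It expected both forming bonds to stay long at the transition state, beyond their final single-bond lengths. The forecaster reasoned that the carbon end of partner A would lead the attack, so it expected C1-C6 to be the shorter forming bond. It pictured a ring still unformed at the transition state, and it concluded that this point would lie early on the path.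

I turn to the calculation, and I fix the convention. Energies are given in free energy (low modes after Grimme, 1 M) at B3LYP-D3(BJ)/def2-TZVP//B3LYP-D3(BJ)/def2-SVP in the gas phase and a barrier is counted from the separated molecules, unless something else is named.

Height comes first. For the climb, the calculation gives a 23.4 kcal/mol barrier above the separated molecules, in free energy (low modes after Grimme, 1 M) at B3LYP-D3(BJ)/def2-TZVP//B3LYP-D3(BJ)/def2-SVP in the gas phase. The blind forecast of 27.0 kcal/mol for the barrier in free energy (low modes after Grimme, 1 M) above the separated molecules at B3LYP-D3(BJ)/def2-TZVP//B3LYP-D3(BJ)/def2-SVP in the gas phase lies 3.6 kcal/mol over the calculated value.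

I take the product side next. Here stands a -38.0 kcal/mol reaction energy between the separate, relaxed molecules of the two sides, in free energy (low modes after Grimme, 1 M) at B3LYP-D3(BJ)/def2-TZVP//B3LYP-D3(BJ)/def2-SVP in the gas phase.

Now the frontier orbitals of the two partners. Partner A has the HOMO of partner A at -5.7 eV at B3LYP-D3(BJ)/def2-SVP and the LUMO of partner A at -1.2 eV at B3LYP-D3(BJ)/def2-SVP. Partner B has the HOMO of partner B at -7.2 eV at B3LYP-D3(BJ)/def2-SVP and the LUMO of partner B at 0.7 eV at B3LYP-D3(BJ)/def2-SVP. The gap from the HOMO of partner B to the LUMO of partner A at B3LYP-D3(BJ)/def2-SVP, 6.0 eV, is smaller than the gap from the HOMO of partner A to the LUMO of partner B at B3LYP-D3(BJ)/def2-SVP, 6.4 eV.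

On to the geometry of the saddle point. The optimised structure has a C1-C6 distance of 2.23 Å at the transition state. The forecast of 2.22 Å for C1-C6 is 0.01 Å shorter than the calculated value and counts as a hit.

I take the second forming bond. There the structure has an N2-C5 distance of 2.41 Å. The forecast of 2.55 Å for N2-C5 is 0.14 Å longer than the calculated value and counts as a hit.

I need the finished ring for scale. The path ends with a C1-C6 distance of 1.49 Å at the product end of the path and an N2-C5 distance of 1.43 Å.

How does the path run? Along the path the bonds change in one stage.

How far have the bonds come at the saddle point? I need the measure for that. The charges are IAO charges and the bond orders are of Wiberg's kind, in the IAO basis, at B3LYP-D3(BJ)/def2-SVP.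

The forming bonds carry a C1-C6 bond order of 0.30 at the transition state and an N2-C5 bond order of 0.21. The bonds inherited from the partners carry a C1-N7 bond order of 1.31, a C6-C5 bond order of 2.58 and an N7-N2 bond order of 2.29.

Now the progress of each forming bond. C1-C6 has made 29% of its change in bond order, and N2-C5 has made 20% of its change in bond order. On average the two forming bonds stand at 25% of their change in bond order. I also note a synchronicity of 0.80 at the transition state.

The blind forecast that the transition state would be early holds: this is an early transition state. For steps of this kind the more reliable ωB97M-V/def2-TZVP puts the reaction energy about 8 kcal/mol lower than B3LYP-D3(BJ)/def2-TZVP does, which would make it about -46 kcal/mol in free energy for this step.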